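`C=CC[N+:1](=[CH2:8])[O-:4].c1csc([C:5]#[CH:3])c1`

An allyl group sits on N1 of `C=CC[N+:1](=[CH2:8])[O-:4]`, and N1 also carries the two reacting ends of that molecule: the methylene carbon C8, doubly bonded to N1, and the oxygen O4, singly bonded to N1. The alkyne `[CH:3]#[C:5]c1cccs1` carries a thiophene ring on C5, attached through the ring carbon next to sulfur, and one hydrogen on C3. The reaction as drawn is `C=CC[N+:1](=[CH2:8])[O-:4].c1csc([C:5]#[CH:3])c1>>C=CC[N:1]1[CH2:8][CH:3]=[C:5](c2cccs2)[O:4]1`. The step drawn here, read from left to right, is a 1,3-dipolar cycloaddition of a nitrone to an alkyne.

As drawn, N1 carries a formal positive charge, O4 carries a formal negative charge, and C8 carries two hydrogens. Two bonds form in this step. The new bond C8-C3 joins the methylene end of the nitrone to the alkyne carbon that bears hydrogen. The new bond O4-C5 joins the oxygen to the alkyne carbon that bears the thiophene ring. C8-N1 drops to a single bond, and C3-C5 drops to a double bond. The carbon-carbon double bond of the allyl group and the thiophene ring appear unchanged on both sides of the arrow. At the saddle point the reacting atoms form a ring of five atoms. The product contains a new ring of five atoms, made up of N1, C8, C3, C5 and O4, and it carries no formal charges: N1 keeps the allyl group, C8 is a ring methylene, C3 keeps its hydrogen, and C5 bears both the thiophene ring and O4.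

Counted from the separated molecules: electronic energies, gas phase, geometries from B3LYP-D3(BJ)/def2-SVP throughout. This step's barrier reads 14.4 kcal/mol at B3LYP/def2-SVP and 6.6 kcal/mol at B3LYP-D3(BJ)/def2-SVP, a move by -7.8 kcal/mol. For that change the class's median is -7.7 kcal/mol over 194 steps computed alike; eight of ten lie between -9.1 kcal/mol and -6.1 kcal/mol; this step lies inside that span. A next step of this class computed alike: its barrier at B3LYP/def2-SVP plus the class's median, give or take 1.6 kcal/mol, is what to expect at B3LYP-D3(BJ)/def2-SVP: it held in eight of ten or more of these steps. Tried on this step: 6.7 kcal/mol expected, 6.6 kcal/mol found at B3LYP-D3(BJ)/def2-SVP: off by 0.1 kcal/mol, inside the allowance.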